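In `C[C@@H:1]([CH2:2]C#N)[N+:5](C)(C)[O-:7]>>C/[CH:1]=[CH:2]\C#N.C[N:5](C)[OH:7]`, the reacting carbon C1 carries a methyl group, one hydrogen and the nitrogen N5, and it is a stereocentre as drawn. As drawn, from left to right, this step is a Cope elimination. Next to C1 stands C2, a methylene carbon bearing the cyano group and H2. N5 bears two methyl groups and O7, with a formal positive charge on N5 and a formal negative charge on O7, which makes the single molecule on the left an amine oxide. On the right stand two neutral molecules, an unsaturated nitrile and dimethylhydroxylamine. H2 passes from C2 to O7: the H2-O7 bond is new on the product side, and H2-C2 is gone. C1-N5 is gone as well. C2-C1 rises to a double bond, drawn with the methyl and cyano groups on the same side, and the stereocentre at C1 is gone.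

Reaction energies are differences between the separate, relaxed molecules of the two sides; the two levels differ in how the energy is computed, not in the structures: the geometries are those of B3LYP-D3(BJ)/def2-SVP; the energies are electronic, in the gas phase. This step's reaction energy reads -4.7 kcal/mol at B3LYP/def2-SVP and 3.7 kcal/mol at B3LYP-D3(BJ)/def2-SVP; the shift is +8.4 kcal/mol; the reaction energy's sign turns between the two levels. Among the 61 steps counted for this class, shifts run from +6.5 kcal/mol to +10.3 kcal/mol in eight cases of ten, with a median of +8.2 kcal/mol; this step is among those counted and lies inside that span. For a further step of this class, the estimate of the reaction energy at B3LYP-D3(BJ)/def2-SVP is the value at B3LYP/def2-SVP plus 8.2 kcal/mol, usually to within 2.1 kcal/mol, as far as that span reaches from the median; the margin is on the shift between the two levels alone, not on how accurate either level is. Worked on this step, -4.7 kcal/mol plus 8.2 kcal/mol makes 3.5 kcal/mol, where B3LYP-D3(BJ)/def2-SVP gives 3.7 kcal/mol, 0.2 kcal/mol away, inside the margin.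

How often such an estimate holds was counted on some computed cases of the class; for further cases it may hold less often.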